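The bonds to be made and broken can be read from `CC[C:9](=[O:2])/[CH:6]=[C:8](/C)[O:7][C:3](=O)COC(C)=O>>CC/[C:9]([O:2][C:3](=O)COC(C)=O)=[CH:6]/[C:8](C)=[O:7]`: O2-C3 forms and O7-C3 breaks. As drawn, from left to right, this step is a 1,5-shift of an acyl group between the two oxygens of an enol ester of a 1,3-dicarbonyl compound. The reactant is built on the three-carbon chain C9, C6, C8, with an oxygen at each end of it. C9 is a ketone carbon: it bears an ethyl group, a double bond to O2 and a single bond to C6. C6 carries one hydrogen and is joined by a double bond to C8. C8 bears a methyl group and the single-bonded oxygen O7, and O7 in turn holds the acyl carbon C3. C3 has its own carbonyl oxygen and, on its other side, a methylene group. That methylene group is bonded to the oxygen of an acetate ester, so the group that moves is an acetoxyacetyl group. The two ends of the chain differ, ethyl at C9 and methyl at C8, so reactant and product are distinct molecules. Four further bonds change their order along the chain of reacting atoms: O2-C9 drops to a single bond, C9-C6 rises to a double bond, C6-C8 drops to a single bond, and C8-O7 rises to a double bond. What is new in the product lies at both ends: C9 keeps its ethyl group and now bears O2 as the ester oxygen that holds the acyl group, and C8 is a ketone carbon with its methyl group and O7 as carbonyl oxygen. Counted from the reactant at its lowest located minimum: electronic energies, gas phase, geometries from B3LYP-D3(BJ)/def2-SVP throughout. 14.9 kcal/mol at B3LYP-D3(BJ)/def2-SVP, 14.7 kcal/mol at B3LYP-D3(BJ)/def2-TZVP: this step's barrier moves by -0.2 kcal/mol between the two. Among the 160 steps of its class computed alike the median move is -0.1 kcal/mol; between -0.5 kcal/mol and +0.7 kcal/mol lie eight of ten: this step lies inside that span. A small median move, -0.1 kcal/mol: on a next step of this class computed alike allow for 0.8 kcal/mol around the barrier at B3LYP-D3(BJ)/def2-SVP with the median added: so near the sum came to the barrier at B3LYP-D3(BJ)/def2-TZVP in eight of ten or more of these steps. For this step too the sum came within the allowance: 14.8 kcal/mol, 0.1 kcal/mol from its barrier at B3LYP-D3(BJ)/def2-TZVP.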